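Which groups sit on the reacting atoms of `C/[CH:3]=[CH:8]\[CH2:7][O:1]/[CH:2]=[CH:6]/c1cccnc1>>C[C@H:3]([CH:8]=[CH2:7])[C@H:6](c1cccnc1)[CH:2]=[O:1]`? C6 bears the pyridine ring, joined at the ring's third position, counted from the nitrogen. C3 bears a methyl group. C2 is bonded to C6 and to the ether oxygen O1, and C2 and C6 each carry one hydrogen. C7 is a methylene carbon bonded to O1 and C8, and C8 carries one hydrogen.

How are these atoms linked? They form one open chain: C6, C2, O1, C7, C8, C3, with a double bond at each end. C6-C2 is drawn trans, with O1 and the pyridine ring on opposite sides. C8-C3 is drawn cis, with C7 and the methyl group on the same side. The two chain ends, C6 and C3, are the carbons that bear the substituents.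

Which bonds change? C6-C3 forms, joining the two chain ends. O1-C7 breaks, and the ether link is lost. C2-O1 rises to a double bond, C7-C8 rises to a double bond, C6-C2 drops to a single bond and C8-C3 drops to a single bond.

What does that leave? C2 is now an aldehyde carbon with O1 as its carbonyl oxygen. C6 holds the pyridine ring, C2, C3 and one hydrogen. C3 holds the methyl group, C6, C8 and one hydrogen. C8 and C7 make up a vinyl group on C3, with C7 as its methylene end. C3 and C6 are neighbouring stereocentres in the product.

What shape do the reacting atoms take on the way? At the saddle point, C6, C2, O1, C7, C8 and C3 form a ring of six atoms, and its shape is a boat.

How high is the barrier of this step?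

Energies are electronic, at B3LYP-D3(BJ)/def2-SVP; the barrier is counted from the minimum at the reactant end of the path; each number in a solvent rests on single points at the gas-phase geometries and is set against the gas phase; 0.5 kcal/mol or less counts as about the same. The calculation finds a barrier of 29.7 kcal/mol in the gas phase. The conductor-like model lowers the barrier by 1.3 kcal/mol in acetonitrile and lowers it by 0.7 kcal/mol in toluene. SMD lowers the barrier by 0.4 kcal/mol in acetonitrile and leaves it unchanged to the tenth of a kcal/mol in toluene: both count as about the same as in the gas phase. The two continuum models part most for acetonitrile: SMD gives a barrier 0.9 kcal/mol higher than the conductor-like model.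

Charges are IAO charges. The labelled atoms are O1, C2, C3, C6, C7 and C8, where C6-C3 forms, O1-C7 breaks, C2-O1 rises to a double bond, C7-C8 rises to a double bond, C6-C2 drops to a single bond and C8-C3 drops to a single bond. At the transition state the labelled atoms bear 0.18 e more charge, signs aside, than at the reactant end of the path. Take the 2,962 steps computed alike whose labelled atoms bear over 0.10 e more charge, signs aside, at the transition state: in every 100 of them acetonitrile in the conductor-like model lowers the barrier in 71, leaves it about the same in 20 and raises it in 9; this step is among the 71 with the lower barrier; in SMD acetonitrile leaves this step's barrier about the same.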